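`C/[CH:3]=[N+:4](/C)[O-:6].C[C:5]([N+](=O)[O-])=[CH2:7]`

The question is what exchanging the methyl group on C3 of the nitrone for an acetyl group does to the barrier of its cycloaddition to a nitroalkene. As drawn, the methyl member is `C/[CH:3]=[N+:4](/C)[O-:6].C[C:5]([N+](=O)[O-])=[CH2:7]>>C[C@H:3]1[N:4](C)[O:6][CH2:7][C@@:5]1(C)[N+](=O)[O-]`, and the acetyl member differs in its nitrone alone, `CC(=O)/[CH:3]=[N+:4](/C)[O-:6]`. The varied group stands directly on C3, an atom that gains a bond. C3 is doubly bonded to N4, which carries a methyl group, a positive formal charge and O6 with its negative formal charge. In the partner, C5 carries a nitro group and a methyl group, and C7 is a methylene end. C3-C5 and O6-C7 form, C3-N4 and C5-C7 each drop to a single bond, and a ring of five atoms closes.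

The forecaster expected the nitrone to supply electrons and the nitroalkene to accept them. It reasoned that a methyl group on C3 would leave the nitrone a good electron source. The forecaster argued that an acetyl group would pull electron density out of the nitrone and would stabilise it by conjugation. It expected part of that conjugation to be lost as C3 turned pyramidal at the transition state. The forecaster concluded that the methyl member would have the lower barrier, and it judged how wide the gap would be.

What follows is electronic energy at ωB97M-V/def2-TZVP on geometries from B3LYP-D3(BJ)/def2-SVP in the gas phase wherever nothing else is named, with each barrier counted from the separated molecules. The blind forecast that the methyl member would have the lower barrier holds: the barrier in electronic energy above the separated molecules at ωB97M-V/def2-TZVP//B3LYP-D3(BJ)/def2-SVP in the gas phase for the acetyl member, 13.4 kcal/mol, is higher than that for the methyl member, 11.5 kcal/mol. As for the size of the gap, the blind forecast of 2.0 kcal/mol for the gap by which the methyl member would lie below the other, both barriers taken in electronic energy above the separated molecules at ωB97M-V/def2-TZVP//B3LYP-D3(BJ)/def2-SVP in the gas phase, came out 0.1 kcal/mol too large, which counts as a hit. Going from one member to the other, the barrier in electronic energy above the separated molecules at ωB97M-V/def2-TZVP//B3LYP-D3(BJ)/def2-SVP in the gas phase of the acetyl member lies 1.9 kcal/mol above that of the methyl member.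

Each transition state holds the reacting atoms in a ring of five atoms, exo in the methyl member, exo and s-trans in the acetyl member. The group stands on C3. The bond to ask about at that atom is C3-C5, and in the optimised structures C3-C5 at the transition state of the methyl member, 2.34 Å, is longer than that bond at the transition state of the acetyl member, 2.29 Å. At the other end of the ring, O6-C7 at the transition state of the acetyl member, 1.90 Å, is longer than that bond at the transition state of the methyl member, 1.86 Å. By bond order is meant the Wiberg bond order in the IAO basis, at B3LYP-D3(BJ)/def2-SVP. In those terms, the two members are about the same in the mean share of their change in bond order that the two forming bonds have made and the synchronicity, all at the transition state. On the position along the path, the transition state is central in both members. For the end of the step, the reaction energy in electronic energy between the separate, relaxed molecules of the two sides at ωB97M-V/def2-TZVP//B3LYP-D3(BJ)/def2-SVP in the gas phase for the methyl member, -31.4 kcal/mol, is lower than that for the acetyl member, -29.9 kcal/mol. A second pair of barriers comes from the method of the geometries, where the barrier in electronic energy above the separated molecules at B3LYP-D3(BJ)/def2-SVP in the gas phase for the methyl member, 5.7 kcal/mol, is lower than that for the acetyl member, 8.9 kcal/mol.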